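What can be read off the two structures before any number is asked for? The hydroxy member is `C[C:2](/[CH:6]=[CH:4]/O)=[CH:7]\N`, the methyl member `C/[CH:4]=[CH:6]/[C:2](C)=[CH:7]/N`. Each is a chain of four reacting carbons, C7, C2, C6 and C4. An amino group sits on the terminus C7 and a methyl group on the inner carbon C2. The one change is the group on C4, the other terminus: hydroxy or methyl. In the closure, written for the hydroxy member as `C[C:2](/[CH:6]=[CH:4]/O)=[CH:7]\N>>C[C:2]1=[CH:6][CH:4](O)[CH:7]1N`, the C4-C7 bond forms and a ring of four atoms results. The varied group therefore stands directly on an atom that gains a bond.

What would one expect from this alone? The forecaster reasoned that a lone pair on the C4 substituent could donate into the weak, partly formed bond at the transition state, and that a methyl group would offer much less. It reasoned that the hydroxy group should also stabilize the open diene, but expected this second effect to be the weaker one. The hydroxy member was therefore expected to close with an advantage over the methyl member.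

How high are the two barriers? A convention has to come in here: what follows is electronic energy at ωB97M-V/def2-TZVP on geometries from B3LYP-D3(BJ)/def2-SVP in the gas phase wherever nothing else is named, with each barrier counted from the minimum at the reactant end of the path. On the order of the two barriers: the blind forecast that the hydroxy member would have the lower barrier holds: the barrier in electronic energy above the minimum at the reactant end of the path at ωB97M-V/def2-TZVP//B3LYP-D3(BJ)/def2-SVP in the gas phase for the methyl member, 36.3 kcal/mol, is higher than that for the hydroxy member, 31.5 kcal/mol. For the difference itself, the calculation gives that the barrier in electronic energy above the minimum at the reactant end of the path at ωB97M-V/def2-TZVP//B3LYP-D3(BJ)/def2-SVP in the gas phase of the hydroxy member lies 4.8 kcal/mol below that of the methyl member. On the size of the gap: the blind forecast of 3.0 kcal/mol for the gap by which the hydroxy member would lie below the other, both barriers taken in electronic energy above the minimum at the reactant end of the path at ωB97M-V/def2-TZVP//B3LYP-D3(BJ)/def2-SVP in the gas phase, came out 1.8 kcal/mol too small, which counts as a hit.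

Where does each step end? According to the calculation, the reaction energy in electronic energy between the minima at the two ends of the path at ωB97M-V/def2-TZVP//B3LYP-D3(BJ)/def2-SVP in the gas phase for the methyl member, 8.7 kcal/mol, and that for the hydroxy member, 9.0 kcal/mol, are about the same. As for the place of the saddle point along the path, the transition state is central in both members.

What does the new bond look like at each transition state? In the calculated geometries, C4-C7 at the transition state of the hydroxy member, 2.11 Å, is shorter than C7-C4 at the transition state of the methyl member, 2.15 Å.

The group that was changed stands on C4. What charge does this atom carry? One definition is needed: by bond order is meant the Wiberg bond order in the IAO basis, by charge the IAO charge, at B3LYP-D3(BJ)/def2-SVP. By the calculation, the charge on C4 at the transition state of the hydroxy member, 0.03 e, is more positive than that at the transition state of the methyl member, -0.17 e. The partner atom in the new bond is C7, and there the calculation gives that the charge on C7 at the transition state of the methyl member, -0.02 e, is more positive than that at the transition state of the hydroxy member, -0.06 e.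

Does the charge on C7 go along with the barrier here?

In this pair the lower barrier in electronic energy above the minimum at the reactant end of the path at ωB97M-V/def2-TZVP//B3LYP-D3(BJ)/def2-SVP in the gas phase goes with the more negative charge on C7 at the transition state.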